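Which bonds change when this alkyne meets this sulfenic acid, and how high is the barrier?

Look at what sits on the reacting atoms. The alkyne is `CC(C)(C(F)(F)F)[C:7]#[CH:9]`: C7 bears a carbon that carries two methyl groups and a trifluoromethyl group, and C9 at the chain end bears one hydrogen. The sulfenic acid is `C[S:1][OH:4]`: S1 bears a methyl group and O4, and O4 bears H4. The product is `CC(C)(C(F)(F)F)[C:7](=[CH2:9])[S@@:1](C)=[O:4]`. As drawn, from left to right, this step is a syn addition of a sulfenic acid to an alkyne over five centres, giving the vinyl sulfoxide.

Now take the bonds atom by atom. C7-S1 forms, joining the sulfur to the inner alkyne carbon. H4 passes from O4 to C9: O4-H4 breaks and C9-H4 forms. C9-C7, a triple bond in the alkyne, is drawn as a double bond in the product, and C9 becomes a methylene end with two hydrogens. S1 then carries the methyl group, C7 and O4, and it is drawn as a stereocentre. The sulfur-oxygen link, single in the acid, is drawn double in the sulfoxide.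

The barriers told here are electronic energies, all at B3LYP-D3(BJ)/def2-SVP; nothing was optimised in a solvent model: the gas-phase geometries are kept, and the energy in such a model is computed on them as they are; a barrier is counted from the separated molecules. In the gas phase this step's barrier is 6.9 kcal/mol; in a conductor-like polarizable continuum model of acetonitrile it is 9.6 kcal/mol; that makes a shift of +2.7 kcal/mol. In the class as counted, 338 steps, the median shift of the barrier is +3.0 kcal/mol; eight of ten lie between +2.3 kcal/mol and +3.7 kcal/mol; this step is one of the counted; it lies within that span. When a further step of the class is taken up, add 3.0 kcal/mol to its barrier in the gas phase to estimate the one in the conductor-like model of acetonitrile, plus or minus 0.7 kcal/mol, the farthest that the span runs from its median; the margin takes up the spread of the shift: how near a continuum model comes to a real solvent is another matter. On the present step 6.9 kcal/mol plus 3.0 kcal/mol comes out at 9.9 kcal/mol, and the calculation in the conductor-like model of acetonitrile has 9.6 kcal/mol, so that 0.3 kcal/mol lies between the two, inside the margin; with nothing added the gap would be 2.7 kcal/mol.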